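`FC(F)(F)O[C@@H:9]1[CH2:1][CH:8]=[N:4]1>>FC(F)(F)O/[CH:9]=[N:4]/[CH:8]=[CH2:1]`

`Fc1ccc([C@@H:9]2[CH2:1][CH:8]=[N:4]2)cc1>>Fc1ccc(/[CH:9]=[N:4]/[CH:8]=[CH2:1])cc1`

The pair shown is made of two reactions of a single class: from left to right as drawn, a four-electron ring opening of a 1-azetine each time.

In the trifluoromethoxy member and the 4-fluorophenyl member alike, the reacting atoms are C9, C1, C8 and N4. On the left-hand side of each reaction, these atoms form a four-membered ring: C8 and N4 share a double bond, C1 is a methylene carbon joining C8 to C9, and N4 closes the ring to C9. On the right-hand side, the ring is gone and the same atoms form an open chain in the sequence C1, C8, N4, C9. C1-C9 breaks. C1-C8 rises to a double bond, N4-C9 rises to a double bond, and C8-N4 drops to a single bond. The group that is changed stands on C9, an atom whose bonds change, on both sides of each reaction. On the left-hand side, C9 is the ring carbon bearing it; on the right-hand side, C9 is the end of the chain. The trifluoromethoxy member has the trifluoromethoxy group, bound to C9 through its oxygen. The 4-fluorophenyl member has the 4-fluorophenyl group, bound to C9 through a carbon of the benzene ring, with fluorine para to that carbon.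

Neither the kind of energy nor the level changes: each number is an electronic reaction energy at B3LYP-D3(BJ)/def2-SVP; two reaction energies within 1.0 kcal/mol of each other are too close to call; otherwise the more negative one is named as the lower; a reaction energy is, for both members, the difference between the reactant and the product, each at its lowest located minimum, left-hand side subtracted from right-hand side; structures are not part of the comparison: reactants and products are the gas-phase ones in both media.

Taken in the gas phase, the reaction energy is -13.9 kcal/mol in the trifluoromethoxy member's case and -16.2 kcal/mol in the 4-fluorophenyl member's; the two differ by 2.3 kcal/mol, with the 4-fluorophenyl member the lower.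

For the reaction energy in a conductor-like polarizable continuum model of toluene the calculation returns -13.0 kcal/mol for the trifluoromethoxy member and -15.7 kcal/mol for the 4-fluorophenyl member; the two differ by 2.7 kcal/mol, with the 4-fluorophenyl member the lower.

The difference, the 4-fluorophenyl member's reaction energy less the trifluoromethoxy member's, is itself a reaction energy: that of a formal exchange, the 4-fluorophenyl member's reaction run forwards and the trifluoromethoxy member's run backwards.

Putting the conductor-like model of toluene in place of the gas phase shifts the trifluoromethoxy member's reaction energy by +0.9 kcal/mol and the 4-fluorophenyl member's by +0.5 kcal/mol; the difference reads -2.3 kcal/mol in the gas phase and -2.7 kcal/mol in the conductor-like model of toluene and so changes by 0.4 kcal/mol.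

In this class, where 313 pairs of 264 reactions are counted, the median sizes are 0.5 kcal/mol for the shift of a reaction energy and 0.2 kcal/mol for the change of a difference; in eight pairs out of ten the change stays at 0.5 kcal/mol or less; a lower member can be named in the gas phase in 232 pairs: in the conductor-like model of toluene the same member is lower in 225, the other in none, and the call is too close in 7; that count includes this pair.

On a further pair from this class, take the difference as it stands in the gas phase and use that value in the conductor-like model of toluene: eight pairs out of ten stay within 0.5 kcal/mol; the lower member stays the lower in 225 of 232 pairs that can be ranked; one reaction energy alone shifts by 0.5 kcal/mol in the median, at least double the 0.2 kcal/mol of a difference; the counts compare one setting with the other and give no verdict on the continuum model.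

For this pair the rule is off by 0.4 kcal/mol, a miss within the 0.5 kcal/mol that covers eight pairs in ten; the ranking is the same both times: the 4-fluorophenyl member lies lower in the gas phase and in the conductor-like model of toluene.

How often such an estimate holds was counted on some computed cases of the class; for further cases it may hold less often.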